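A: The forecaster saw the drawn structures, the bonds that change, the level and the medium. Every number of the calculation stayed hidden from it. The step on the page is `CCOC[CH:5]=[O+:2][BH3-:4]>>CCOC[CH2:5][O:2][BH2:4]`.

B: Read me the left side.

A: C5 carries one hydrogen and an ethoxymethyl group and stands doubly bound to O2. O2 bears a formal plus charge and is also bound to B4, which bears a formal minus charge and three hydrogens, H4 among them.

B: And the right side?

A: The former H4 now stands on C5, so H4-C5 forms and B4-H4 breaks. C5-O2 drops to a single bond, and B4 stays on O2 with two hydrogens left.

A: As drawn, from left to right, this step is a hydride shift from boron to carbon in the Lewis adduct of a borane and a carbonyl compound.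

B: From that drawing alone, what did the forecaster reason about the climb?

A: It reasoned that boron already bound to O2 would leave H4 a short trip to C5. It thought the positive O2 would make C5 strongly electrophilic, and it thought the hydride on the anionic boron would be drawn toward that carbon. It also reasoned that the ethoxymethyl group would sharpen this pull through its oxygen. The forecaster concluded that these features should ease the shift and keep its barrier down.

B: And the look of the transition state?

A: The forecaster expected a strongly downhill step, and it expected an early transition state from that. It expected the boron-hydrogen bond to be stretched moderately past its normal length. It expected the new carbon-hydrogen bond to be still long at that point, well beyond its eventual value.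

B: Now the calculation. What does the whole step amount to in energy?

A: One convention comes with every figure: unless something else is named, an energy here is a free energy (low modes after Grimme, 1 M) at M06-2X/def2-TZVP on geometries from B3LYP-D3(BJ)/def2-SVP in the gas phase, and a barrier is counted from the reactant at its lowest located minimum. Over the whole step the calculation has a -37.9 kcal/mol reaction energy in free energy (low modes after Grimme, 1 M) between the separate, relaxed molecules of the two sides at M06-2X/def2-TZVP//B3LYP-D3(BJ)/def2-SVP in the gas phase.

B: And the climb to the saddle point?

A: For that climb the calculation gives a barrier of 14.1 kcal/mol in free energy (low modes after Grimme, 1 M) above the reactant at its lowest located minimum at M06-2X/def2-TZVP//B3LYP-D3(BJ)/def2-SVP in the gas phase. The blind forecast of 7.0 kcal/mol for the barrier in free energy (low modes after Grimme, 1 M) above the reactant at its lowest located minimum at M06-2X/def2-TZVP//B3LYP-D3(BJ)/def2-SVP in the gas phase lies 7.1 kcal/mol under the calculated value.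

B: What kind of saddle point is it, and what moves in it?

A: The optimised structure has a single imaginary frequency of 262i cm-1, and the path runs in one stage. On the motion, H4-C5 makes up 99% of the stretching of the two forming and breaking bonds in the imaginary mode, and B4-H4 makes up 1% of the stretching of the two forming and breaking bonds in the imaginary mode.

B: Take the lengths bond by bond, starting with the carbon-hydrogen bond that forms.

A: That bond comes to H4-C5 at 1.10 Å at the product end of the path. At the saddle point the structure has H4-C5 at 2.09 Å at the transition state. The forecast of 1.50 Å for H4-C5 is 0.59 Å shorter than the calculated value.

B: And the bond to boron that breaks?

A: It opens the path as B4-H4 at 1.22 Å at the reactant end of the path and stands at the saddle point as B4-H4 at 1.24 Å at the transition state. The forecast of 1.38 Å for B4-H4 is 0.14 Å longer than the calculated value.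

B: What else can we read at the saddle point, beyond lengths?

A: For the rest, by bond order is meant the Wiberg bond order in the IAO basis, by charge the IAO charge, at B3LYP-D3(BJ)/def2-SVP. The saddle point carries a bond order of 0.06 for H4-C5 at the transition state and a bond order of 0.87 for B4-H4.

B: What of the two bonds around O2?

A: Beside those stand a bond order of 1.53 for C5-O2 and a bond order of 0.55 for B4-O2.

B: How far along does that put the two bonds that form and break?

A: H4-C5 stands at 4% of its change in bond order, and B4-H4 stands at 9% of its change in bond order. The two forming and breaking bonds have made 7% of their change in bond order on average. The structure also shows a synchronicity of 0.59 at the transition state.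

B: And the overall look of the saddle point?

A: The blind forecast that the transition state would be early holds: this is an early transition state.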